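`[CuH:1]<-1<-2(<-[CH:4](Cc3c(oc(n3)-c3ccc(F)cc3)-c3cscc3)=[CH2:3]2)<-[P](C)(C)CCC[P]1(C)C`

Next to Cu1 I find phosphorus atoms from one chelate, the hydrogen H1, and the alkene carbons C3 and C4. I write the step out: `[CuH:1]<-1<-2(<-[CH:4](Cc3c(oc(n3)-c3ccc(F)cc3)-c3cscc3)=[CH2:3]2)<-[P](C)(C)CCC[P]1(C)C>>[Cu:1]<-1([CH2:3][CH2:4]Cc2c(-c3ccsc3)oc(n2)-c2ccc(cc2)F)<-[P](C)(C)CCC[P]1(C)C`

Arrows in the drawing mark atoms through which ligands lend electrons to the metal, and neighbouring carbons with arrows are held side-on as one unit. At the start Cu1 carries bis(dimethylphosphino)propane. C3 is the terminal carbon of the alkene. C4 carries the side chain, a methylene leading to an aromatic ring of oxygen, nitrogen and carbon. That ring bears a fluorophenyl group and a sulfur-containing ring.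

In kind, the step is an insertion of an alkene into a copper-hydrogen bond that leaves copper on the end carbon. By the drawing, C4-H1 forms, and Cu1-H1 and Cu1-C4 break. Both energies and geometries were taken from a neural network potential, OrbMol v2; the potential was trained to reproduce ωB97M-V/def2-TZVPD, and a small network, taught at that level on copper hydride insertions that leave copper on the inner carbon and on like steps at other metals, but on none that leave copper on the end carbon, corrected both geometries and energies.

Which way round does the hydrogen add? The drawing fixed the direction of addition, the calculation did not find it, and the direction with Cu1 on C4 is not part of this account. Could another group in the molecule react instead? No other reactive group of the molecule was tested. What spin state do I take? The complex was computed as a singlet at all three points.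

Now I follow the shape. What happens to the bond that H1 leaves? In the starting form Cu1-H1 is 1.59 Å, at the top of the barrier 1.63 Å. Does Cu1 keep its hold on C4 on the way up? Cu1-C4 runs from 2.23 Å in the starting form to 2.13 Å at the top of the barrier. What about the alkene bond itself? In the starting form C4-C3 is 1.35 Å, at the top of the barrier 1.42 Å. What length does the new bond reach? C4-H1 is 1.61 Å at the top of the barrier. No bond lengths are quoted for the end, as too few were checked.

Then I turn to the energies. Numbers mean gas-phase electronic energy, counted from the first minimum. For the forward direction I read a 12.0 kcal/mol barrier. The barrier rests on one initial conformer. Where does the step land? The second minimum sits 6.9 kcal/mol below the first. Going backward, I read a return barrier of 18.9 kcal/mol. Zero-point energy is missing from the electronic energies, and a hydrogen moves in this step.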